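`[N-:2]=[N+:3]=[O:6].C/[CH:9]=[CH:4]/C1CCCC1>>C[C@H:9]1[N:2]=[N:3][O:6][C@@H:4]1C1CCCC1`

`[N-:2]=[N+:3]=[O:6].C/[CH:9]=[CH:4]/CC#N>>C[C@H:9]1[N:2]=[N:3][O:6][C@@H:4]1CC#N`

One class holds both reactions shown: taken from left to right as drawn, either one is a 1,3-dipolar cycloaddition of nitrous oxide to an alkene.

One group is swapped between the two drawings: the cyclopentyl member carries a cyclopentyl group on C4, the cyanomethyl member a cyanomethyl group on C4. The left-hand side of each reaction holds two molecules: nitrous oxide, with the chain N2, N3, O6, and an alkene with its double bond between C4 and C9 and a methyl group on C9. In nitrous oxide as drawn, N2 carries a negative formal charge and N3 a positive one. The right-hand side of each reaction is a single molecule, a five-membered ring of C4, C9, N2, N3 and O6. In both members, O6-C4 and N2-C9 are new bonds. The C4-C9 double bond drops to a single bond. O6-N3 drops to a single bond. The formal charges on N2 and N3 are gone. The changed group sits directly on C4, an atom whose bonds change, on both sides of the arrow. It is attached there through a ring carbon in the cyclopentyl member and through a methylene carbon in the cyanomethyl member, with the cyano group on that methylene carbon.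

The same structures, those optimised at B3LYP-D3(BJ)/def2-SVP, are used at both levels; lower means more negative or less positive, and a lower member is named only where the two differ by more than 1.0 kcal/mol; right-hand side less left-hand side, taken between the separate, relaxed molecules of the two sides: that is either member's reaction energy; the four reaction energies are electronic energies, computed for the gas phase.

Taken at B3LYP/def2-SVP, the reaction energy is -4.7 kcal/mol in the cyclopentyl member's case and -3.9 kcal/mol in the cyanomethyl member's, 0.8 kcal/mol from each other: no lower member is named.

The cyclopentyl member's reaction energy at B3LYP-D3(BJ)/def2-SVP amounts to -10.0 kcal/mol, the cyanomethyl member's to -8.5 kcal/mol, so that the cyclopentyl member lies 1.5 kcal/mol lower.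

Subtracting the cyclopentyl member's reaction energy from the cyanomethyl member's gives the energy of a formal exchange: the cyanomethyl member's reaction forwards, the cyclopentyl member's backwards.

The cyclopentyl member's reaction energy shifts by -5.3 kcal/mol between B3LYP/def2-SVP and B3LYP-D3(BJ)/def2-SVP; the cyanomethyl member's shifts by -4.6 kcal/mol; with its sign, the difference is +0.8 kcal/mol before and +1.5 kcal/mol after the change, 0.7 kcal/mol apart.

Within the class (245 counted pairs from 216 reactions), signs aside, the median is 4.9 kcal/mol for a reaction energy's shift and 0.5 kcal/mol for a difference's change, and 0.9 kcal/mol bounds the change in eight pairs out of ten; for the 181 pairs that can be ranked at B3LYP/def2-SVP, the ranking at B3LYP-D3(BJ)/def2-SVP is the same in 165, reversed in none and too close to call in 16; the pairs counted for the class include this pair.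

On a further pair from this class, estimate the difference at B3LYP-D3(BJ)/def2-SVP by the one at B3LYP/def2-SVP; eight times out of ten the two lie within 0.9 kcal/mol; of the 181 ranked pairs the ranking survives in 165; single reaction energies are shifted at least twice as much, 4.9 kcal/mol against 0.5 kcal/mol in the median; whether either level is right in itself, these counts do not say.

Carried over unchanged, this pair's difference would be off by 0.7 kcal/mol, within the 0.9 kcal/mol allowed; the call is too close at B3LYP/def2-SVP; at B3LYP-D3(BJ)/def2-SVP the lower reaction energy belongs to the cyclopentyl member.

How often such an estimate holds was counted on some computed cases of the class; for further cases it may hold less often.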